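`O=[c:3]1[o:8][c:5](-c2cccc(C(F)(F)F)c2)[n:7][s:1]1`

Look at C5-O8 and S1-C3 in this reaction: `O=[c:3]1[o:8][c:5](-c2cccc(C(F)(F)F)c2)[n:7][s:1]1>>O=[C:3]=[O:8].FC(F)(F)c1cccc([C:5]#[N+:7][S-:1])c1`. These are the two bonds that have to break, and none has to form. As drawn, from left to right, this step is a loss of carbon dioxide from a 1,3,4-oxathiazol-2-one to a nitrile sulfide.

So what are you looking at? The reactant, `O=[c:3]1[o:8][c:5](-c2cccc(C(F)(F)F)c2)[n:7][s:1]1`, is a ring of five atoms with a benzene ring attached to it by a single bond. Walk round the five-atom ring with me, using the labels. Start at S1. It is bonded to C3 and to N7, and it carries no further group. C3 is the carbonyl carbon: it bears an oxygen outside the ring, and its other ring neighbour is O8. O8 links C3 to C5. C5 is bonded to N7, and N7 is bonded to S1, which brings you back to where you started.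

What sits on the reacting atoms? C5 carries a phenyl ring, and that phenyl ring bears a trifluoromethyl group in the meta position, counted from C5. C3 carries its carbonyl oxygen. N7, O8 and S1 bear no substituent and no hydrogen.

Now cut the two bonds and see what you have. Break C5-O8, and O8 stays with C3. Break S1-C3, and that carbon has lost its sulfur. What departs is C3 with its carbonyl oxygen and O8: this unit is carbon dioxide, `O=[C:3]=[O:8]`, and C3-O8 rises to a double bond. What remains is an open chain: the substituted phenyl ring on C5, then N7, then S1. That chain is the nitrile sulfide `FC(F)(F)c1cccc([C:5]#[N+:7][S-:1])c1`. In it C5-N7 is drawn as a triple bond, N7 has a formal positive charge and S1 a formal negative charge. The bond between nitrogen and sulfur stays in place throughout. The reactant, by contrast, is drawn with no formal charges at all. So the one ring of the reactant ends as two separate molecules.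

How far along the path from this ring to those two molecules does the saddle point lie, and where does that place this step among others of its class?

Counted from the minimum at the reactant end of the path, the energies are electronic, at B3LYP-D3(BJ)/def2-SVP in the gas phase; how far a bond has come is measured by the share made of its change in Wiberg bond order from end to end of the path. 34.8 kcal/mol is the barrier, +8.8 kcal/mol the reaction energy. The saddle point in numbers: C5-O8 2.04 Å (bond order 0.28) and S1-C3 2.22 Å (bond order 0.50). There the two breaking bonds have come 63% of their way on the mean; in its class, 201 steps computed alike, the median is 62% and eight of ten lie between 61% and 63%: this step lies at the upper edge of that span, within a point of its end. Halved at the median of their reaction energies, +8.4 kcal/mol, these steps show a median of 62% at the saddle points of the less uphill half and of 62% in the other half: within a point of each other: in this class the two halves do not part; this step is of the more uphill half. Three classes computed alike, in the order of their median reaction energies, each with that median and with the median of how far the bonds have come at its saddle points: an epoxidation of an alkene by a peracid (the Prilezhaev reaction), 177 steps: -53.6 kcal/mol, 27%; a [2+2] cycloaddition of a ketene with an alkene to a cyclobutanone, 53 steps: -28.4 kcal/mol, 41%; this step's class, 201 steps: +8.4 kcal/mol, 62%. Over the steps of this step's class the bond in C5-O8's place is the further along at the saddle point in 100 of every 100, the one in S1-C3's place in 0; in 0 the two are level or no call can be made; in this step C5-O8 is the further along. In this step's class the bonds have come within one point of the class's median in eight of ten or more of the steps: so much to allow for on a next step of the class. With the geometries unchanged, a better level, ωB97M-V/def2-TZVP, gives this step a barrier of 42.9 kcal/mol and a reaction energy of +18.1 kcal/mol. At ωB97M-V/def2-TZVP the median reaction energy for this step's class would be about +17 kcal/mol in place of +8.4 kcal/mol.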